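The methyl member: `N#CC[N:6]=[N+:7]=[N-:1].C[C:8](C)=[CH2:4]>>C[C:8]1(C)[N:6](CC#N)[N:7]=[N:1][CH2:4]1`. The methoxymethyl member: `N#CC[N:6]=[N+:7]=[N-:1].COC[C:8](C)=[CH2:4]>>COC[C@:8]1(C)[N:6](CC#N)[N:7]=[N:1][CH2:4]1`. The pair shown is made of two reactions of a single class: from left to right as drawn, a 1,3-dipolar cycloaddition of an azide to an alkene each time.

One group separates the two reactions: on C8 the methyl member carries a methyl group where the methoxymethyl member carries a methoxymethyl group. The left-hand side of each reaction holds two molecules. One is the same azide in both members, a chain of N6, N7 and N1 with a cyanomethyl group on N6. The other is an alkene in which C8 is double-bonded to the methylene carbon C4, and C8 also bears one methyl group besides the varied group. The right-hand side of each reaction holds one molecule, with a five-membered ring of N6, N7, N1, C4 and C8. That side has two bonds absent from the left-hand side: N6-C8 forms and N1-C4 forms, and the ring closes. C8-C4 drops to a single bond, and N6-N7 drops to a single bond. The varied group stands directly on C8, an atom whose bonds change. On the left-hand side C8 is an alkene carbon; on the right-hand side it is the ring carbon bonded to N6 and C4. In the methoxymethyl group, a methylene carbon is attached to C8, and the oxygen lies one atom further off.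

The reaction energies compared are electronic ones, for the gas phase; reaction energies are ranked with their signs, the more negative being the lower, and not ranked at 1.0 kcal/mol or less apart; for both members the reaction energy is taken between the separate, relaxed molecules of the two sides, right-hand side less left-hand side; the structures of reactants and products were optimised once, at B3LYP-D3(BJ)/def2-SVP, and both levels use them. At B3LYP-D3(BJ)/def2-SVP the reaction energy of the methyl member is -30.1 kcal/mol and that of the methoxymethyl member -35.0 kcal/mol; the difference comes to 4.9 kcal/mol, and the lower value belongs to the methoxymethyl member. At B3LYP-D3(BJ)/def2-TZVP, -23.0 kcal/mol is computed as the reaction energy of the methyl member, -26.6 kcal/mol as that of the methoxymethyl member: the methoxymethyl member is lower in reaction energy by 3.6 kcal/mol. Run the methoxymethyl member's reaction forwards and the methyl member's backwards, on paper: the energy of that exchange is the methoxymethyl member's reaction energy less the methyl member's. On going from B3LYP-D3(BJ)/def2-SVP to B3LYP-D3(BJ)/def2-TZVP the reaction energy of the methyl member shifts by +7.1 kcal/mol, the one of the methoxymethyl member by +8.4 kcal/mol: the difference goes from -4.9 kcal/mol to -3.6 kcal/mol, a change of 1.3 kcal/mol. In this class, where 490 pairs of 505 reactions are counted, signs aside, the median is 6.8 kcal/mol for a reaction energy's shift and 0.4 kcal/mol for a difference's change, and 0.9 kcal/mol bounds the change in eight pairs out of ten; a lower member is named at B3LYP-D3(BJ)/def2-SVP in 350 pairs; at B3LYP-D3(BJ)/def2-TZVP that member stays lower in 299, gives way in 1, and the call is too close in 50; that count includes this pair. On a further pair from this class, carry the difference at B3LYP-D3(BJ)/def2-SVP over unchanged; eight times out of ten the difference at B3LYP-D3(BJ)/def2-TZVP lies within 0.9 kcal/mol of that; of the 350 ranked pairs the ranking survives in 299; single reaction energies are shifted at least twice as much, 6.8 kcal/mol against 0.4 kcal/mol in the median; agreement between the two settings is counted; the accuracy of either level is a separate matter. For this pair the rule is off by 1.3 kcal/mol, a miss outside the 0.9 kcal/mol that covers eight pairs in ten; at B3LYP-D3(BJ)/def2-SVP as at B3LYP-D3(BJ)/def2-TZVP, the lower reaction energy belongs to the methoxymethyl member.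

How often such an estimate holds was counted on some computed cases of the class; for further cases it may hold less often.

B3LYP-D3(BJ)/def2-TZVP puts the reaction energies too high: on the same geometries ωB97M-V/def2-TZVP gives -32.7 kcal/mol for the methyl member and -36.6 kcal/mol for the methoxymethyl member.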